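`CC(C)O/[C:8](=[CH:4]/[CH:5]=[N:3]/C)[CH3:9]`

On the carbon end of the reacting atoms stands C9, a methyl carbon bonded to C8, and C8 also carries an isopropoxy group. The other reacting atom, N3, carries a methyl group and is doubly bonded to C5. Between these ends, C4 and C5 each bear one hydrogen, and the chain from C8 through C4 and C5 to N3 runs double bond, single bond, double bond. The reaction as drawn is `CC(C)O/[C:8](=[CH:4]/[CH:5]=[N:3]/C)[CH3:9]>>CC(C)O[C:8](/[CH:4]=[CH:5]\[NH:3]C)=[CH2:9]`.

As drawn, from left to right, this step is a [1,5] sigmatropic shift of hydrogen from a methyl group, cis to the imine carbon and facing the lone pair of nitrogen, to the nitrogen of a 1-azadiene, giving a dienamine.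

H9 is the atom in motion: H9-C9 breaks and H9-N3 forms. In the drawing, C9-C8 and C4-C5 each rise to a double bond, while C8-C4 and C5-N3 each drop to a single bond. The isopropoxy group stays on C8 and the methyl group stays on N3. How high is the barrier of this shift? From which starting point is it counted, and what happens to the number when the level of theory or the medium changes?

The setting, unless another is named: electronic energy, ωB97M-V/def2-TZVP//B3LYP-D3(BJ)/def2-SVP, the gas phase, with a barrier measured from the reactant at its lowest located minimum. The shift faces a barrier of 28.3 kcal/mol above the reactant at its lowest located minimum, in electronic energy at ωB97M-V/def2-TZVP//B3LYP-D3(BJ)/def2-SVP in the gas phase. The count can also begin elsewhere: the same saddle point carries a barrier of 28.3 kcal/mol above the minimum at the reactant end of the path, in electronic energy at ωB97M-V/def2-TZVP//B3LYP-D3(BJ)/def2-SVP in the gas phase.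

What do other levels give on unchanged geometries? With the saddle point and the minima on both sides kept as optimised at B3LYP-D3(BJ)/def2-SVP, the barrier in electronic energy above the reactant at its lowest located minimum in the gas phase comes to 24.9 kcal/mol at B3LYP-D3(BJ)/def2-SVP, 28.1 kcal/mol at M06-2X/def2-TZVP, 22.9 kcal/mol at PBE0-D3(BJ)/def2-SVP, 24.1 kcal/mol at PBE0-D3(BJ)/def2-TZVP and 28.3 kcal/mol at ωB97M-V/def2-TZVP. Each of these can be set beside the level that supplied the geometries. Set against B3LYP-D3(BJ)/def2-SVP, M06-2X/def2-TZVP//B3LYP-D3(BJ)/def2-SVP raises the barrier, counted from the reactant at its lowest located minimum, by 3.2 kcal/mol; both barriers are in electronic energy in the gas phase. On the same footing, set against B3LYP-D3(BJ)/def2-SVP, PBE0-D3(BJ)/def2-SVP//B3LYP-D3(BJ)/def2-SVP lowers the barrier, counted from the reactant at its lowest located minimum, by 2.0 kcal/mol; both barriers are in electronic energy in the gas phase. The third comparison runs the same way: set against B3LYP-D3(BJ)/def2-SVP, PBE0-D3(BJ)/def2-TZVP//B3LYP-D3(BJ)/def2-SVP moves the barrier, counted from the reactant at its lowest located minimum, by 0.8 kcal/mol: the two values count as about the same; both barriers are in electronic energy in the gas phase.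

What does a continuum medium do to the count? Going from the gas phase to a conductor-like polarizable continuum model of acetonitrile at B3LYP-D3(BJ)/def2-SVP, in electronic energy, moves the barrier, counted from the reactant at its lowest located minimum, by 0.2 kcal/mol: the two values count as about the same, and going from the gas phase to the SMD (solvation model based on density) continuum model of acetonitrile at B3LYP-D3(BJ)/def2-SVP, in electronic energy, moves the barrier, counted from the reactant at its lowest located minimum, by 0.1 kcal/mol: the two values count as about the same. For the second medium, going from the gas phase to a conductor-like polarizable continuum model of toluene at B3LYP-D3(BJ)/def2-SVP, in electronic energy, moves the barrier, counted from the reactant at its lowest located minimum, by 0.1 kcal/mol: the two values count as about the same, and going from the gas phase to the SMD (solvation model based on density) continuum model of toluene at B3LYP-D3(BJ)/def2-SVP, in electronic energy, moves the barrier, counted from the reactant at its lowest located minimum, by 0.0 kcal/mol: the two values count as about the same.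

Where does the step lead? The path ends with a reaction energy of 6.1 kcal/mol between the minima at the two ends of the path, in electronic energy at ωB97M-V/def2-TZVP//B3LYP-D3(BJ)/def2-SVP in the gas phase. The same step has a reaction energy of 6.4 kcal/mol between the minima at the two ends of the path, in electronic energy at B3LYP-D3(BJ)/def2-SVP in the gas phase.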